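Bonds to make and break in `C[C:2](C)=[O+:9][O-:3].CCCC[OH:5]>>CCCC[O:5][C:2](C)(C)[O:9][OH:3]`: C2-O5 and O3-H5 are new on the product side, and O5-H5 is gone. The step drawn here, read from left to right, is an addition of the O-H bond of a single water or alcohol molecule across a carbonyl oxide, computed in the gas phase. The left side holds two molecules. One is the carbonyl oxide: C2 carries two methyl groups and a double bond to O9, and O9 is bonded to the terminal oxygen O3. As drawn, O9 has a formal positive charge and O3 a formal negative charge. The other molecule is an alcohol with an unbranched butyl chain ending in O5, and O5 carries H5. C2, O9 and O3 form a chain of three atoms, and each new bond lands on one end of it: C2-O5 at the carbon, O3-H5 at the terminal oxygen. The right side holds a single molecule with no formal charges. C2-O9 drops to a single bond, and C2 has four single bonds, to the two methyl carbons, to O5 and to O9. O5 is bonded to the methylene end of the butyl chain and to C2. H5 passes from O5 to O3, and O3 closes the chain as a hydroxyl oxygen bonded to O9 and H5. Each reaction energy is taken between the separate, relaxed molecules of the two sides; only the level of the energy changes: the geometries are those of B3LYP-D3(BJ)/def2-SVP; the comparison is of electronic energies in the gas phase. For this step the calculation gives a reaction energy of -37.9 kcal/mol at B3LYP/def2-SVP and of -44.4 kcal/mol at B3LYP-D3(BJ)/def2-SVP, a shift of -6.5 kcal/mol. In this class, with 95 steps counted, the shift has a median of -4.5 kcal/mol, eight of ten from -6.9 kcal/mol to -2.8 kcal/mol; among those counted, this step lies inside that span. On a further step of the class, the reaction energy at B3LYP-D3(BJ)/def2-SVP is estimated as the one at B3LYP/def2-SVP less 4.5 kcal/mol; the margin is 2.4 kcal/mol, that span's farthest reach from its median; what the margin covers is the shift's spread among the counted steps, not the error of either level. For this step the rule yields -37.9 kcal/mol less 4.5 kcal/mol, that is -42.4 kcal/mol, against -44.4 kcal/mol at B3LYP-D3(BJ)/def2-SVP, 2.0 kcal/mol away, inside the margin.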